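Take the step as drawn: `[Pd+:3](<-[P:6](c1ccccc1)(C)C)(<-[OH:4][B-:5](O)(O)[c:1]1cccs1)[c:2]1c(F)ccc(F)c1OC1CCN(CC1)C(CNc1nccnc1C(=O)NC)=O>>[Pd:3](<-[OH:4][B:5](O)O)([c:2]1c(OC2CCN(C(CNc3nccnc3C(NC)=O)=O)CC2)c(F)ccc1F)([c:1]1cccs1)<-[P:6](C)(C)c1ccccc1`. Start at the thienyl ring, whose carbon C1 is bonded to B5. That boron also holds hydroxyl groups and O4, and O4 in turn donates to Pd3, which brings you to the metal. C1 already touches Pd3 at the start, though the drawing shows no bond between the two. Pd3 carries dimethylphenylphosphine through P6. The remaining group on the metal is aryl carbon C2, part of a difluorinated benzene ring whose ether oxygen leads to a piperidine ring and then, through an amide, to a pyrazine carrying a methyl amide. What goes on here? What happens here is an aryl transfer from boron to palladium (a transmetalation). The bond Pd3-C1 is completed, and C1-B5 is lost. A neural network potential named OrbMol v2 produced the geometries and energies. Before you see any result, follow the forecast made from the drawing alone.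

The forecaster saw C1 already leaning into the open site opposite P6 and judged the four-membered ring through Pd3, O4, B5 and C1 to be preorganised, with little reorganisation needed. The negative charge on boron and the electron-rich thienyl ring made C1 look like a good nucleophile toward the cationic metal, and its pi cloud seemed able to stabilise the developing bond. Against this the forecaster weighed the strong donor phosphine opposite C1 and the strain of the small ring, and settled on a modest barrier from an already engaged minimum. The saddle point was placed early to middling, with the contact to palladium well on its way to a normal bond and the bond to boron only partly stretched. For the overall change, the forecaster counted a true metal to carbon sigma bond replacing a weak arene-type contact, and the charge separation disappearing in the gas phase, which together promised a strong driving force. Neutral boric acid left on palladium opposite C2 was seen as a weak donor in a poor position, giving back some of the gain.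

Now the calculation, and you can hold each forecast against it. The potential aims to copy ωB97M-V/def2-TZVPD. How tall is the barrier? Numbers mean gas-phase electronic energy, counted from the starting form, if nothing else is said. This step has a barrier of 5.2 kcal/mol in electronic energy. The barrier belongs to one initial conformer. Beside it stands 5.3 kcal/mol as the free energy of activation at 298 K (Grimme's treatment of low modes). The guess of 9.0 kcal/mol for the barrier in electronic energy came out 3.8 kcal/mol too high. And the overall balance? Counted from the start, the final form is 12.6 kcal/mol lower in electronic energy. For end minus start in electronic energy the guess was -17.0 kcal/mol, 4.4 kcal/mol too low. In free energy at 298 K, the end minus the start is -12.8 kcal/mol. The same profile carries a barrier of 17.8 kcal/mol in electronic energy for the way back.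

Where does the saddle point sit along the path? In the first minimum Pd3-C1 is 2.31 Å, at the saddle point 2.16 Å, in the second minimum 2.03 Å. The guess for the forming bond at the saddle point, 2.20 Å, proved 0.04 Å too long. C1-B5 runs from 1.69 Å in the first minimum to 1.97 Å at the transition state. The forecast of 1.88 Å for the breaking bond at the transition state lay 0.09 Å too short. What surrounds the metal there? Around Pd3, C1 faces P6 and O4 faces C2 at the transition state. The angle C2-Pd3-O4 is 170° in the first minimum, 168° at the saddle and 171° in the second minimum. In the first minimum Pd3-O4 is 2.13 Å, at the saddle point 2.15 Å. And what happens at boron? B5-O4 passes from 1.56 Å in the first minimum to 1.50 Å at the transition state and to 1.41 Å in the second minimum. The sum of the three oxygen-boron-oxygen angles at B5 reads 342° at the saddle, against 330° in the first minimum and 360° in the second minimum. No further arrangement of the groups round palladium was computed.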